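`C[C:3](=O)[O:5]/[CH:2]=[CH:6]\[CH:4]=[N:1]\C1CC1`

An acetyl group sits on O5 and a cyclopropyl group sits on N1 in the reaction as drawn, `C[C:3](=O)[O:5]/[CH:2]=[CH:6]\[CH:4]=[N:1]\C1CC1>>C[C:3](=O)[N:1](C1CC1)/[CH:4]=[CH:6]\[CH:2]=[O:5]`. As drawn, from left to right, this step is a 1,5-shift of an acyl group from oxygen to nitrogen. The reactant, `C[C:3](=O)[O:5]/[CH:2]=[CH:6]\[CH:4]=[N:1]\C1CC1`, is an enol ester and an imine in one molecule. Its carbonyl carbon C3 is bound to O5, the oxygen at one end of a chain of three carbons, C2, C6 and C4, and N1 stands at the other end of that chain as the imine nitrogen. The product, `C[C:3](=O)[N:1](/[CH:4]=[CH:6]\[CH:2]=[O:5])C1CC1`, is a tertiary amide whose nitrogen N1 bears the acetyl group, the cyclopropyl group and a chain that ends in an aldehyde. One bond is new on the product side, N1-C3, and one is gone, O5-C3. Along the chain, C4-C6 rises to a double bond and C2-O5 rises to a double bond, while N1-C4 drops to a single bond and C6-C2 drops to a single bond. On the reactant side C2 is an alkene carbon bound to the ester oxygen; on the product side it is the aldehyde carbon, and C4, the imine carbon of the reactant, is an alkene carbon bound to the amide nitrogen. As drawn, the alkene of the reactant has O5 and C4 on the same side, and the alkene of the product has N1 and C2 on the same side. The two reaction energies told here are taken between the reactant and the product, each at its lowest located minimum, as the product side's energy less the reactant side's; geometries, harmonic frequencies and energies are all computed at B3LYP-D3(BJ)/def2-SVP in the gas phase; throughout this class one molecule becomes another. For this step the calculation gives a reaction energy of -3.3 kcal/mol in electronic energy and of -2.6 kcal/mol with zero-point energy: its correction is +0.7 kcal/mol. The correction is a change in zero-point energy, the energy that every vibration keeps even at absolute zero: as many molecules leave as entered, and what changes is how stiff the vibrations are. Over all 14,077 computed steps in which one molecule becomes another, whatever their class, none larger than 26 non-hydrogen atoms, the correction has a median of 0.0 kcal/mol, and four in five lie between -0.9 kcal/mol and +1.8 kcal/mol; so a step of no known class is estimated by its electronic reaction energy unchanged, with 1.8 kcal/mol as the margin. In this one class 156 steps are counted: median correction +0.8 kcal/mol, four fifths of them between +0.3 kcal/mol and +1.3 kcal/mol; this step's own correction lies inside that range. On a further step of the class the estimate of the reaction energy with zero-point energy is its electronic reaction energy plus 0.8 kcal/mol, give or take 0.5 kcal/mol, that range's farthest reach from its median; both margins are on the correction between the two kinds of energy, neither on the level's own error. On this step the coarser rule adds nothing: -3.3 kcal/mol against -2.6 kcal/mol computed, 0.7 kcal/mol apart, inside the coarser rule's margin of 1.8 kcal/mol. With the class's median instead, -3.3 kcal/mol plus 0.8 kcal/mol makes -2.5 kcal/mol, 0.1 kcal/mol away from the computed -2.6 kcal/mol, inside the class's margin of 0.5 kcal/mol; on this step the class's rule is the closer of the two.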